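The bonds at stake are read off the labelled reaction `C[Si](C)(C)C[C@H:8]1[CH:3]=[C:9](C)[O:5]1>>C[Si](C)(C)C/[CH:8]=[CH:3]/[C:9](C)=[O:5]`: O5-C8 breaks, O5-C9 rises to a double bond, C3-C8 rises to a double bond, and C9-C3 drops to a single bond. The step drawn here, read from left to right, is a four-electron ring opening of a 2H-oxete. The reactant, `C[C:9]1=[CH:3][C@H:8](C[Si](C)(C)C)[O:5]1`, holds a four-membered ring of three carbons and one oxygen. In that ring, C8 carries the trimethylsilylmethyl group and a hydrogen, C9 carries a methyl group, and C3 carries a hydrogen. The product, `C[C:9](=[O:5])/[CH:3]=[CH:8]/C[Si](C)(C)C`, is an open chain with an oxygen doubly bonded to C9 and a double bond between C3 and C8. The open questions now follow from these structures. How long is O5-C8 at the transition state? How far have the other three bonds moved by then? Does charge gather on O5 as its bond to C8 opens? The calculated path runs from O5-C8 measuring 1.49 Å at the reactant end of the path to O5-C8 measuring 1.98 Å at the transition state. Charges are IAO charges and bond orders are Wiberg bond orders in the IAO basis, at B3LYP-D3(BJ)/def2-SVP. The transition state carries O5-C8 with a bond order of 0.49 at the transition state, and O5-C8 has made 48% of its change in bond order. Around the rest of the ring, the calculation has O5-C9 with a bond order of 1.28, C3-C8 with a bond order of 1.16 and C9-C3 with a bond order of 1.55. On the oxygen, the charges are -0.41 e on O5 at the reactant end of the path and -0.50 e on O5 at the transition state. On the carbon, they are 0.13 e on C8 at the reactant end of the path and 0.11 e on C8 at the transition state. Where between reactant and product does this point lie, and does anything interrupt the path? This is a central transition state, and the path has a single stage. How high is the climb to it? What follows is electronic energy at ωB97M-V/def2-TZVP on geometries from B3LYP-D3(BJ)/def2-SVP in the gas phase wherever nothing else is named, with each barrier counted from the reactant at its lowest located minimum. The calculation gives an 18.7 kcal/mol barrier in electronic energy above the reactant at its lowest located minimum at ωB97M-V/def2-TZVP//B3LYP-D3(BJ)/def2-SVP in the gas phase. Turning to the medium, going from the gas phase to a conductor-like polarizable continuum model of acetonitrile at B3LYP-D3(BJ)/def2-SVP, in electronic energy, lowers the barrier, counted from the reactant at its lowest located minimum, by 1.3 kcal/mol. Where does the step end? The two sides are separated by a reaction energy of -25.5 kcal/mol in electronic energy between the separate, relaxed molecules of the two sides at ωB97M-V/def2-TZVP//B3LYP-D3(BJ)/def2-SVP in the gas phase.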